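Look at the bonds that have to be made and broken in `C=[CH:2][O:7]C.N[CH:5]=[O:4]>>C=[CH:2][O:4][C@@H:5](N)[O:7]C`. O7-C5 forms, C2-O4 forms, and C2-O7 breaks. The fourth bond in play, C5-O4, is the carbonyl bond of `NC=O`, and it drops to a single bond in the product `C=CO[C@@H](N)OC`.

What sits around these atoms? C2 is the vinyl carbon of `C=[CH:2][O:7]C` that carries the methoxy oxygen O7. C5 is the formyl carbon, with the amino group on one side and O4 on the other. In the product the vinyl group hangs on O4, and the methoxy group hangs on C5. The vinyl carbon exchanges one oxygen for another, while the methoxy oxygen is handed to the carbonyl carbon. Count the reacting atoms, C2, O7, C5 and O4, and you have a ring of four atoms at the saddle point.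

That leaves you with questions. How long are the three forming and breaking bonds at the saddle point? Which of them has come furthest? And what does a four-membered ring of this kind cost?

Take the geometry to begin with. The saddle point shows lengths of 1.92 Å for O7-C5 and 1.70 Å for C2-O4 and 1.76 Å for C2-O7 at the transition state. How do the two distances at the vinyl carbon compare? Set them side by side: C2-O4 at the transition state, 1.70 Å, is shorter than C2-O7, 1.76 Å.

For how far a bond has changed you need a measure: charges are IAO charges and bond orders are Wiberg bond orders in the IAO basis, at B3LYP-D3(BJ)/def2-SVP on the data set's geometries. What about the exchange at C2? The calculation gives a bond order of 0.56 for C2-O4 at the transition state and a bond order of 0.54 for C2-O7, and at the transition state, C2-O4 and C2-O7 are about equally far along. And the bond to the carbonyl carbon? Here O7-C5 stands at 35% of its change in bond order at the transition state, and at the transition state, O7-C5 is less advanced than C2-O4. How much of the carbonyl bond remains? The calculation gives a bond order of 1.26 for C5-O4 at the transition state. Where does the saddle point stand between the two sides? On average, the three forming and breaking bonds have made 47% of their change in bond order on average, and this is a central transition state.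

Now you can ask about energy, and a convention is needed: what follows is electronic energy at B3LYP-D3/TZVP in the gas phase wherever nothing else is named, with each barrier counted from the separate reactants, each as the data set optimised it on its own. The saddle point and the energies, at B3LYP-D3/TZVP, come from the RGD1 data set, which assigned the saddle point to this reaction with a trained classifier and reports no path followed from it at a DFT level; ours, on the data set's geometries, are the bond orders and charges, at B3LYP-D3(BJ)/def2-SVP. How high is the climb? The calculation gives a barrier in electronic energy at B3LYP-D3/TZVP in the gas phase (above the separate reactants, each as the data set optimised it on its own) that comes to 69.0 kcal/mol. How do the two sides compare? The calculation gives a reaction energy of 7.9 kcal/mol in electronic energy at B3LYP-D3/TZVP in the gas phase (between the molecules of the two sides, each as the data set optimised it on its own). And the way back? For that the calculation gives a 61.0 kcal/mol reverse barrier in electronic energy at B3LYP-D3/TZVP in the gas phase (above the product as the data set optimised it on its own).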